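Which groups sit on or next to the reacting atoms? In the reaction `CC(=O)OC[C:2]1=[C:8](C(F)(F)F)[N:1](C)[C:6](=[O:5])[C:3]1=O>>CC(=O)OC[C:2](/[C:8](C(F)(F)F)=[N:1]/C)=[C:3]=O.[C-:6]#[O+:5]`, N1 carries a methyl group and is bonded to C6, an amide carbonyl carbon whose oxygen is O5. C3, the ring neighbour of C6, is a ketone carbon. C2 carries an acetoxymethyl group, and C8 carries a trifluoromethyl group.

As drawn, from left to right, this step is a loss of carbon monoxide from a pyrrole-2,3-dione to an imidoylketene.

What is the molecule on the left? The reactant `CC(=O)OC[C:2]1=[C:8](C(F)(F)F)[N:1](C)[C:6](=[O:5])[C:3]1=O` is a five-membered ring of one nitrogen and four carbons. Its one carbon-carbon double bond joins C2 and C8.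

Which bonds are gone? Two bonds break: N1-C6 breaks and C6-C3 breaks. Both belong to C6, which leaves the ring with O5 as carbon monoxide, `[C-:6]#[O+:5]`. That small molecule is drawn with a triple bond C6-O5, a negative charge on C6 and a positive charge on O5.

What do the other atoms become? They form the open chain `C/[N:1]=[C:8](/[C:2](=[C:3]=O)COC(C)=O)C(F)(F)F`, the imidoylketene of the right side. N1-C8 rises to a double bond, and N1 now has two neighbours, C8 and its methyl carbon. C2-C8 drops to a single bond. C3-C2 rises to a double bond. C2, C3 and the oxygen on C3 form the ketene unit, with two cumulated double bonds.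

Which bonds are new between atoms that were apart on the left side? The drawing has none.

Each reaction energy is taken between the separate, relaxed molecules of the two sides; all energies are electronic energies in the gas phase; the geometries come from B3LYP-D3(BJ)/def2-SVP and stay the same at both levels. This step's reaction energy is 37.8 kcal/mol at B3LYP-D3(BJ)/def2-SVP and 28.0 kcal/mol at B3LYP-D3(BJ)/def2-TZVP: a shift of -9.8 kcal/mol. For this class (226 counted steps), the same change of level shifts the reaction energy by -9.1 kcal/mol in the median, by -9.6 kcal/mol to -8.5 kcal/mol in eight of ten; among those counted, this step lies under that span. For a further step of this class, take 9.1 kcal/mol off the value at B3LYP-D3(BJ)/def2-SVP, and the result estimates that step's reaction energy at B3LYP-D3(BJ)/def2-TZVP, give or take 0.6 kcal/mol, as far as that span reaches from the median; the margin tells how well the one level can stand in for the other in this class, not how accurate either is. On this step: 37.8 kcal/mol less 9.1 kcal/mol gives 28.7 kcal/mol; the value computed at B3LYP-D3(BJ)/def2-TZVP is 28.0 kcal/mol, 0.7 kcal/mol away, outside the margin.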